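Step to study: `COC[N:4]=[N+:9]=[N-:7].Fc1cc(F)cc(C[C:8]#[CH:1])c1>>COC[n:4]1[n:9][n:7][cH:1][c:8]1Cc1cc(F)cc(F)c1`.

Seeing these structures, the forecaster thought that a step with no metal or base would pay the full cost of bending a linear azide and a linear alkyne into ring-like shapes. It reasoned that the two molecules would gain only weak attraction in exchange.

As drawn, from left to right, this step is a 1,3-dipolar cycloaddition of an azide to an alkyne. Partner A is `COC[N:4]=[N+:9]=[N-:7]`, which bears N4, N7 and N9, and partner B is `[CH:1]#[C:8]Cc1cc(F)cc(F)c1`, which bears C1 and C8.

Reading the drawing: N4 carries the methoxymethyl group, N9 is the middle nitrogen and N7 is the terminal one. C1 is the terminal alkyne carbon with its hydrogen, and C8 carries the methylene that links to the ring with two fluorines. Two bonds form, N4-C8 and N7-C1. The product has a five-membered ring of three nitrogens and two carbons, and the methoxymethyl and benzylic groups stand on neighbouring ring atoms.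

The forecaster judged that the methoxymethyl group would do little to change the reactivity. It reasoned that the fluorines would sit too remote to polarize the triple bond strongly. The forecaster concluded that neither partner would be strongly activated and that nothing would ease the climb.

For the lengths, the forecaster mistook N7 for the more nucleophilic end of the azide, which is really the substituted nitrogen N4, and reasoned that C1 would be the more open and more electron-poor end of the alkyne. On the forecaster's premise, that pairing should give a noticeably more developed N7-C1 bond at the saddle point. The forecaster expected N4-C8 to stay longer because the methoxymethyl and benzylic groups would meet each other. The forecaster judged that both distances would stay clear of their final values. It judged that the ring would already be closing and the alkyne bending, and that the transition state would be central.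

Now to the calculation, beginning with the frontier orbitals. Partner A has the HOMO of partner A at -7.4 eV at B3LYP-D3(BJ)/def2-SVP and the LUMO of partner A at -0.9 eV at B3LYP-D3(BJ)/def2-SVP. Partner B has the HOMO of partner B at -7.0 eV at B3LYP-D3(BJ)/def2-SVP and the LUMO of partner B at -0.7 eV at B3LYP-D3(BJ)/def2-SVP. Across the pair, the gap from the HOMO of partner B to the LUMO of partner A at B3LYP-D3(BJ)/def2-SVP, 6.0 eV, is smaller than the gap from the HOMO of partner A to the LUMO of partner B at B3LYP-D3(BJ)/def2-SVP, 6.6 eV.

What does the path look like? The path runs in one stage.

How high is the saddle point? Energies are given in free energy (harmonic, 1 atm) at ωB97M-V/def2-TZVP//B3LYP-D3(BJ)/def2-SVP in the gas phase and a barrier is counted from the complex of the two partners, unless something else is named. Keeping the structures of the saddle point and of the minima on both sides as B3LYP-D3(BJ)/def2-SVP gave them, the barrier in free energy (harmonic, 1 atm) above the complex of the two partners in the gas phase is 20.8 kcal/mol at B3LYP-D3(BJ)/def2-SVP, 21.2 kcal/mol at B3LYP/6-31G(d), 28.6 kcal/mol at M06-2X/def2-TZVP, 20.3 kcal/mol at PBE0-D3(BJ)/def2-SVP and 25.8 kcal/mol at ωB97M-V/def2-TZVP. The blind forecast of 30.0 kcal/mol for the barrier in free energy (harmonic, 1 atm) above the complex of the two partners at ωB97M-V/def2-TZVP//B3LYP-D3(BJ)/def2-SVP in the gas phase was 4.2 kcal/mol too high. Over the full path the calculation has a reaction energy of -63.1 kcal/mol at ωB97M-V/def2-TZVP//B3LYP-D3(BJ)/def2-SVP in the gas phase, in free energy (harmonic, 1 atm), between the minima at the two ends of the path.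

Then the geometry at the saddle point. The structure there has N4-C8 measuring 2.25 Å at the transition state. The forecast of 2.35 Å for N4-C8 was 0.10 Å too long, which counts as a hit. On the other forming bond, the optimised structure has N7-C1 measuring 2.10 Å. The forecast of 2.15 Å for N7-C1 was 0.05 Å too long, which counts as a hit. With the ring closed, the structure has N4-C8 measuring 1.37 Å at the product end of the path and N7-C1 measuring 1.36 Å.

How far have the bonds come at the saddle point? The bond orders are of Wiberg's kind, in the IAO basis and the charges are IAO charges, at B3LYP-D3(BJ)/def2-SVP. The structure shows N4-C8 with a bond order of 0.25 at the transition state and N7-C1 with a bond order of 0.33. Among the bonds of the azide chain and the alkyne, it shows N4-N9 with a bond order of 1.46, N9-N7 with a bond order of 2.09 and C8-C1 with a bond order of 2.53. N4-C8 has made 20% of its change in bond order, and N7-C1 has made 25% of its change in bond order. On average the two forming bonds stand at 22% of their change in bond order. For the pair, the structure has a synchronicity of 0.89 at the transition state. The blind forecast that the transition state would be central does not hold: the saddle point is early.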